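The groups at the reacting atoms can be read straight off the drawn reaction, `O=C(c1ccc([C:4]#[N+:8][S-:1])cc1)C(F)(F)F.Cl[C:3]#[CH:7]>>O=C(c1ccc(-[c:4]2[n:8][s:1][cH:7][c:3]2Cl)cc1)C(F)(F)F`. As drawn, from left to right, this step is a 1,3-dipolar cycloaddition of a nitrile sulfide to an alkyne.

The nitrile sulfide `O=C(c1ccc([C:4]#[N+:8][S-:1])cc1)C(F)(F)F` is drawn with a chain of three reacting atoms: C4, N8 and S1. C4 is triply bonded to N8. N8 has a formal positive charge and carries S1, which has a formal negative charge and no further substituent. Beyond the chain, C4 bears a benzene ring. At the ring position opposite C4 stands a ketone carbonyl group, whose carbon also bears a trifluoromethyl group. This ketone group lies outside the labelled atoms and is drawn the same way in reactant and product. The alkyne `[CH:7]#[C:3]Cl` supplies the other two reacting atoms, C3 and C7, joined by a triple bond. C3 bears chlorine and C7 bears hydrogen, so the two ends of the alkyne are distinct.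

Two bonds form in this step. C4-C3 joins the carbon bearing the benzene ring to the carbon bearing chlorine, and S1-C7 joins the sulfur to the carbon bearing hydrogen. No bond between the labelled atoms breaks. C4-N8 and C3-C7, each drawn triple in its reactant, are drawn as ring bonds in the product `O=C(c1ccc(-c2nscc2Cl)cc1)C(F)(F)F`.

That product has a five-membered ring, which runs C4, N8, S1, C7, C3 and back to C4. It holds sulfur and nitrogen as neighbours. Chlorine stays on C3, hydrogen on C7 and the substituted benzene ring on C4, so the carbons bearing chlorine and the benzene ring are adjacent. C7 stands between C3 and S1, and N8 stands between S1 and C4.

The drawing gives one pairing of the ends of the two reactants; the other pairing forms no part of this account, and nothing here compares the two. The drawn structures fix which atoms are joined. They say nothing of how far each forming bond has come at any point between the two ends of the path.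

Energies are electronic, at B3LYP-D3(BJ)/def2-SVP in the gas phase, counted from the complex of the two partners; how far a bond has come means the share made of its change in Wiberg bond order between the path's two ends. 15.6 kcal/mol is the barrier, -77.6 kcal/mol the reaction energy. The saddle point has C4-C3 at 2.38 Å (bond order 0.21) and S1-C7 at 2.67 Å (bond order 0.25). There the two forming bonds have come 19% of their way on the mean; in its class, 205 steps computed alike, the median is 18% and eight of ten lie between 16% and 20%: this step lies at the upper edge of that span, within a point of its end. Up to a reaction energy of -75.4 kcal/mol, their median, these steps make up the more downhill half, with saddle points at a median of 17%; the other half at 19%: in this class the bonds have come less far at the saddle points of the more downhill steps; this step is of the more downhill half. Its class beside two others computed alike, in the order of their median reaction energies; each gives that median and the median of how far the bonds have come at the saddle points: this step's own class, 205 steps: -75.4 kcal/mol, 18%; 90 steps of the kind a Wolff rearrangement: -23.2 kcal/mol, 40%; 42 steps of the kind a Chugaev elimination: +2.6 kcal/mol, 45%. Eight of ten or more of the steps of this step's class keep within 2 points of its median; allow for as much on a next step of the class; less far the more downhill that next step is. On the same geometries the more reliable ωB97M-V/def2-TZVP gives this step a reaction energy of -86.8 kcal/mol. At ωB97M-V/def2-TZVP the median reaction energy for this step's class would be about -83 kcal/mol in place of -75.4 kcal/mol. At ωB97M-V/def2-TZVP the median reaction energy for the Wolff rearrangement would be about -33 kcal/mol in place of -23.2 kcal/mol.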